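`c1coc([C:11]2=[CH:3][C@@H:8]3[CH:9]=[CH:7][C@H:1]2[CH2:4][CH2:5]3)n1`

A: Look at the drawing first. The oxazolyl ring sits on C11, and C11 is bonded to the bridgehead C1 and doubly bonded to C3. The other bridgehead, C8, bears no group; its neighbours are C3, C9 and C5.

B: What links the two bridgeheads?

A: Three bridges: C11 and C3 on one side, C7 and C9 on another, C4 and C5 on the third.

B: And what does the step do to that?

A: Drawn out, it runs `c1coc([C:11]2=[CH:3][C@@H:8]3[CH:9]=[CH:7][C@H:1]2[CH2:4][CH2:5]3)n1>>c1coc(-[c:11]2[cH:1][cH:7][cH:9][cH:8][cH:3]2)n1.[CH2:4]=[CH2:5]`. The step drawn here, read from left to right, is a retro-Diels-Alder loss of an alkene from a bicyclooctadiene to an arene.

B: Which bonds go?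

A: Two bonds break, C1-C4 and C8-C5. C4 and C5 leave as ethylene, and the other six ring carbons end up as a benzene ring bearing the oxazolyl group.

B: What would one expect from that?

A: The forecaster expected a single stage, with one transition state and no intermediate. It reasoned, mistakenly, that a developing charge or radical at C1 would be stabilised by conjugation with the oxazolyl group on C11; in fact C11 is the middle carbon of the allyl unit, so that charge or radical does not spread into a group there. From that premise the forecaster concluded that C1-C4 should stretch slightly ahead of C8-C5.

B: And the energy?

A: The forecaster expected a very large driving force, and it reasoned that this should place the transition state early. It thought the conjugating group should lower the barrier a little.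

B: Now the calculation. What conventions apply?

A: Energies are given in electronic energy at B3LYP-D3(BJ)/def2-SVP in the gas phase and a barrier is counted from the minimum at the reactant end of the path, unless something else is named, and the bond orders are of Wiberg's kind, in the IAO basis.

B: Where do C1-C4 and C8-C5 stand low on the path?

A: 1% of the way along the stretch of the path in which the bonds change, the electronic energy at B3LYP-D3(BJ)/def2-SVP in the gas phase lies 5.4 kcal/mol above the minimum at the reactant end of the path; C1-C4 measures 1.65 Å (bond order 0.91), C8-C5 measures 1.72 Å (0.89).

B: Where does the transition state lie?

A: 44% of the stretch of the path in which the bonds change lies before the transition state. The blind forecast that the transition state would be early does not hold: judged by how far the bond changes have come at the transition state, 51% on average (under 40% early, over 60% late), the transition state is central; the per cent of the stretch says where it lies on the way, which is another measure.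

B: Do C1-C4 and C8-C5 change together or one after the other?

A: C1-C4 reaches half of its change at 45% of the stretch of the path in which the bonds change, and C8-C5 reaches half of its change at 42% of that stretch. The blind forecast that C1-C4 would change before C8-C5 along the path stays open: the calculation does not settle it.

B: And the profile as a whole?

A: The forecast that the path would run in one stage holds: the path has a single stage.

B: What do C1-C4 and C8-C5 show just past the saddle?

A: 49% of the way along the stretch of the path in which the bonds change, the electronic energy at B3LYP-D3(BJ)/def2-SVP in the gas phase lies 29.1 kcal/mol above the minimum at the reactant end of the path; C1-C4 measures 2.12 Å (bond order 0.42), C8-C5 measures 2.18 Å (0.39). From the point at 49% of that stretch the energy has 34.4 kcal/mol yet to fall to the minimum at the product end of the path. The step has a reaction energy that comes to -5.3 kcal/mol between the minima at the two ends of the path, in electronic energy at B3LYP-D3(BJ)/def2-SVP in the gas phase. By that measure and at this level, the driving force is smaller than the forecaster expected.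

B: How high is the barrier?

A: The calculation gives a 35.6 kcal/mol barrier above the minimum at the reactant end of the path, in electronic energy at ωB97M-V/def2-TZVP//B3LYP-D3(BJ)/def2-SVP in the gas phase. For the path itself there is a 29.4 kcal/mol barrier above the minimum at the reactant end of the path, in electronic energy at B3LYP-D3(BJ)/def2-SVP in the gas phase. The blind forecast of 32.0 kcal/mol for the barrier in electronic energy above the minimum at the reactant end of the path at B3LYP-D3(BJ)/def2-SVP in the gas phase was 2.6 kcal/mol too high.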